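`F[B-:1](F)([CH2:5][CH:2]=[CH2:9])[N+:4](Cc1cccc(Cl)c1)=[CH2:3]`

A: One bond forms, C9-C3, and one breaks, C5-B1, in `F[B-:1](F)([CH2:5][CH:2]=[CH2:9])[N+:4](Cc1cccc(Cl)c1)=[CH2:3]>>F[B:1](F)[N:4](Cc1cccc(Cl)c1)[CH2:3][CH2:9][CH:2]=[CH2:5]`. The step drawn here, read from left to right, is a transfer of the allyl group from boron to the imine carbon within the adduct of an allylborane with an imine, over a ring of six, giving an aminoborane.

B: What else changes in the drawing?

A: C2-C5 rises to a double bond, C9-C2 drops to a single bond, and N4-C3 drops to a single bond too. On the left, B1 carries two fluorines, the allyl group through C5, and N4, which in turn bears a chlorobenzyl group. B1 has a formal minus charge and N4 a formal plus charge, and the drawn product has neither. From C5 round to C3 the atoms run through B1 and N4 on one side and through C2 and C9 on the other, so the reacting atoms form a ring of six. At the transition state, the calculation has that ring as a boat.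

B: How high is that saddle point, then? And does its number stay put when the start of the count, the level or the medium is changed?

A: Take them in turn: what follows is electronic energy at ωB97M-V/def2-TZVP on geometries from B3LYP-D3(BJ)/def2-SVP in the gas phase, with each barrier counted from the reactant at its lowest located minimum, wherever nothing else is named. On that footing the step faces a barrier of 16.0 kcal/mol at ωB97M-V/def2-TZVP//B3LYP-D3(BJ)/def2-SVP in the gas phase, in electronic energy, above the reactant at its lowest located minimum.

B: And the minimum at the reactant end of the path: what does a count from there give?

A: That starting point carries a barrier of 14.8 kcal/mol at ωB97M-V/def2-TZVP//B3LYP-D3(BJ)/def2-SVP in the gas phase, in electronic energy, above the minimum at the reactant end of the path.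

B: Now the level. What do other methods make of the same geometries?

A: One set of structures, the saddle point and the minima on both sides as optimised at B3LYP-D3(BJ)/def2-SVP, gives a barrier in electronic energy above the reactant at its lowest located minimum in the gas phase of 11.1 kcal/mol at B3LYP-D3(BJ)/def2-SVP, 13.0 kcal/mol at M06-2X/6-31G(d), 14.9 kcal/mol at M06-2X/def2-TZVP, 11.5 kcal/mol at PBE0-D3(BJ)/def2-TZVP and 16.0 kcal/mol at ωB97M-V/def2-TZVP.

B: Set against the level that produced those geometries, what is each shift?

A: Going from B3LYP-D3(BJ)/def2-SVP to M06-2X/6-31G(d)//B3LYP-D3(BJ)/def2-SVP, in electronic energy in the gas phase, raises the barrier, counted from the reactant at its lowest located minimum, by 1.9 kcal/mol. Next, going from B3LYP-D3(BJ)/def2-SVP to M06-2X/def2-TZVP//B3LYP-D3(BJ)/def2-SVP, in electronic energy in the gas phase, raises the barrier, counted from the reactant at its lowest located minimum, by 3.8 kcal/mol. For the remaining hybrid method, going from B3LYP-D3(BJ)/def2-SVP to PBE0-D3(BJ)/def2-TZVP//B3LYP-D3(BJ)/def2-SVP, in electronic energy in the gas phase, moves the barrier, counted from the reactant at its lowest located minimum, by 0.4 kcal/mol: the two values count as about the same.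

B: And the surroundings? What happens to the barrier once a continuum takes the place of empty space?

A: The calculation covers two solvents, each with two models. For the first, the barrier, counted from the reactant at its lowest located minimum, rises by 2.2 kcal/mol on the way from the gas phase into a conductor-like polarizable continuum model of acetonitrile, at B3LYP-D3(BJ)/def2-SVP, in electronic energy, and the barrier, counted from the reactant at its lowest located minimum, rises by 2.3 kcal/mol on the way from the gas phase into the SMD (solvation model based on density) continuum model of acetonitrile, at B3LYP-D3(BJ)/def2-SVP, in electronic energy. For the second, the barrier, counted from the reactant at its lowest located minimum, rises by 1.3 kcal/mol on the way from the gas phase into a conductor-like polarizable continuum model of toluene, at B3LYP-D3(BJ)/def2-SVP, in electronic energy, and the barrier, counted from the reactant at its lowest located minimum, rises by 1.4 kcal/mol on the way from the gas phase into the SMD (solvation model based on density) continuum model of toluene, at B3LYP-D3(BJ)/def2-SVP, in electronic energy.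

B: Where does the step lead?

A: The path ends at `C=CCCN(Cc1cccc(Cl)c1)B(F)F`. The step has a -25.2 kcal/mol reaction energy at B3LYP-D3(BJ)/def2-SVP in the gas phase, in electronic energy, between the minima at the two ends of the path. It also has a -25.9 kcal/mol reaction energy at ωB97M-V/def2-TZVP//B3LYP-D3(BJ)/def2-SVP in the gas phase, in electronic energy, between the minima at the two ends of the path.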